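What sits on the reacting atoms, as drawn? The reaction is `O=S1(C(C)(C)C(=N[C@@H](CN1C)c1c(F)ccc(N(C[CH:5]=[CH2:4])C(=O)c2ccc(C#N)cn2)[c:1]1)N)=O>>C(#N)c1cnc(C(N2C[C@H:5]([c:1]3c(c(F)ccc32)[C@@H]2CN(C)S(=O)(=O)C(C(=N2)N)(C)C)[CH2:4])=O)cc1`. In the reactant, C1 is an aryl ring carbon that carries the unpaired electron. Its two ring neighbours are the carbon bearing the amide nitrogen and the carbon bearing the sulfonyl-containing ring. C5 is the inner alkene carbon of the allyl group on that nitrogen, and C4 is the terminal methylene of the same group. The nitrogen also carries a carbonyl group joined to a pyridine ring with a cyano group. What has to change? The C5-C1 bond forms, and C4-C5 becomes single. In the product, C4 carries the unpaired electron. The change drawn is a closure of a five-membered ring by an aryl radical at an allyl group.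

The forecaster reasoned that an aryl radical should add to an alkene with a very small intrinsic barrier. The forecaster thought that the tether and the neighbouring ring group should raise that barrier slightly. The forecaster expected a strongly exothermic step and an early transition state. The forecaster inferred that the forming bond should be long there, and it reasoned that the tether should pull the two carbons slightly closer than in an intermolecular addition.

How long is the forming bond at the transition state? The computed structure shows C5-C1 of length 2.37 Å at the saddle, set beside C5-C1 measuring 1.52 Å at the product end of the path. The blind guess of 2.29 Å for C5-C1 at the saddle point is 0.08 Å shorter than the calculated value. What of the alkene bond? The three structures give C4-C5 at 1.32 Å at the reactant end, C4-C5 at 1.34 Å at the transition state and C4-C5 at 1.48 Å in the path's last minimum.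

How high is the barrier? An energy needs its setting stated. Values are gas-phase electronic energy, counted from the starting minimum. Both geometries and energies were taken from OrbMol v2 (a neural network potential). The computation yields a 1.7 kcal/mol barrier. The blind forecast of 6.0 kcal/mol for the barrier lies 4.3 kcal/mol over the calculated value. And where does the step end? Here the computation returns a reaction energy that comes to -36.0 kcal/mol from start to end of the path. The barrier belongs to a single starting conformer. The potential mimics ωB97M-V with def2-TZVPD.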